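Drawn with its labels, the ethoxy member is `Br[C:4]([CH:5]=[CH2:1])=[CH2:7].CCOC[CH:3]=[O:2]>>CCOC[C@@H:3]1[CH2:7][C:4](Br)=[CH:5][CH2:1][O:2]1`. The diene is `Br[C:4]([CH:5]=[CH2:1])=[CH2:7]`, with its two methylene ends at C1 and C7 and a bromine on C4. The same diene serves both members. Its partner is an aldehyde, and the carbonyl carbon C3 and the oxygen O2 are the atoms that take up the new bonds. C7-C3 forms at one end, C1-O2 forms at the other, and a ring of six atoms closes, as drawn in `CCOC[C@@H:3]1[CH2:7][C:4](Br)=[CH:5][CH2:1][O:2]1`. C4-C5 gains double-bond character, and C1-C5, C4-C7 and C3-O2 drop to single bonds.

What differs between the members? The change sits on C3 itself, an atom that gains a bond. In the ethoxy member, `CCOC[CH:3]=[O:2]`, C3 carries a methylene group bearing an ether oxygen with its ethyl group. In the benzyl member, `c1ccc(CC[CH:3]=[O:2])cc1`, C3 carries a chain of two methylene groups ending in a phenyl ring. The oxygen of the ethoxy group stands two bonds from C3, and the phenyl ring stands three bonds from it.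

What should that change do to the barrier? The forecaster reasoned that the phenyl ring could not conjugate with C3 across the chain, so the benzyl member would act as an ordinary aliphatic aldehyde. It expected the ether oxygen to pull electron density from C3 in the ethoxy member. That pull should lower the acceptor orbital of the carbonyl and make C3 more electrophilic toward C7. The forecaster concluded that the ethoxy member would have the lower barrier, and it guessed a gap of the size that one inductive activation would bring.

For the barriers, unless something else is named, barriers are counted from the separated molecules and given in electronic energy, in the gas phase, at ωB97M-V/def2-TZVP//B3LYP-D3(BJ)/def2-SVP. As to the two members, the blind forecast that the ethoxy member would have the lower barrier holds: the barrier in electronic energy above the separated molecules at ωB97M-V/def2-TZVP//B3LYP-D3(BJ)/def2-SVP in the gas phase for the ethoxy member, 21.1 kcal/mol, is lower than that for the benzyl member, 25.2 kcal/mol. In the calculation, the barrier in electronic energy above the separated molecules at ωB97M-V/def2-TZVP//B3LYP-D3(BJ)/def2-SVP in the gas phase of the ethoxy member lies 4.1 kcal/mol below that of the benzyl member. The blind forecast of 2.0 kcal/mol for the gap by which the ethoxy member would lie below the other, both barriers taken in electronic energy above the separated molecules at ωB97M-V/def2-TZVP//B3LYP-D3(BJ)/def2-SVP in the gas phase, came out 2.1 kcal/mol too small.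

What does the saddle point look like in each member? The group stands on C3. The bond to ask about next is C7-C3. In the optimised structures, C7-C3 at the transition state of the benzyl member, 2.09 Å, is longer than that bond at the transition state of the ethoxy member, 2.03 Å. Then comes the other forming bond, at the oxygen of the carbonyl: C1-O2 at the transition state of the ethoxy member, 2.05 Å, is longer than that bond at the transition state of the benzyl member, 1.98 Å.

What of the charges on the four atoms of the new bonds? Here by bond order is meant the Wiberg bond order in the IAO basis, by charge the IAO charge, at B3LYP-D3(BJ)/def2-SVP. The two members are about the same in the charge on C7, the charge on C1, the charge on C3 and the charge on O2, all at the transition state. Along the path, the transition state is central in both members.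

Where does the step end? The reaction energy in electronic energy between the separate, relaxed molecules of the two sides at ωB97M-V/def2-TZVP//B3LYP-D3(BJ)/def2-SVP in the gas phase for the benzyl member, -30.0 kcal/mol, and that for the ethoxy member, -29.9 kcal/mol, are about the same.

Beside the first comparison of barriers stands a second: the barrier in electronic energy above the separated molecules at B3LYP-D3(BJ)/def2-SVP in the gas phase for the ethoxy member, 14.7 kcal/mol, is lower than that for the benzyl member, 19.3 kcal/mol.

Does the C7-C3 distance at the transition state go along with the barrier in this pair?

In this pair the lower barrier in electronic energy above the separated molecules at ωB97M-V/def2-TZVP//B3LYP-D3(BJ)/def2-SVP in the gas phase goes with the shorter C7-C3 distance at the transition state.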